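Let us put the two reactions on the board, one under the other. We write `[CH2:5]=[O+:9][O-:3].c1csc([CH:6]=[CH2:7])c1>>c1csc([C@H:6]2[CH2:5][O:9][O:3][CH2:7]2)c1` and beneath it `[CH2:5]=[O+:9][O-:3].COc1cccc([CH:6]=[CH2:7])c1>>COc1cccc([C@@H:6]2[CH2:5][O:9][O:3][CH2:7]2)c1`. Both start from the same small molecule, `[CH2:5]=[O+:9][O-:3]`, with C5 at one end, O9 in the middle and O3 at the other end. It meets a vinyl group, C6 and C7, and two bonds form: C5-C6 and O3-C7. These two bonds close the ring, while C5-O9 and C6-C7 each drop to a single bond.

One thing differs, and that is the group on C6: 2-thienyl in one member, 3-methoxyphenyl in the other. It stands directly on an atom that gains a bond. C7 is its neighbour, and C5 and O3 lie on the other molecule.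

What does this change do to the barrier? Does the bond at C6 respond, or the one at O3? How evenly do the two new bonds grow, and where does the step end?

Unless something else is named, an energy here is an electronic energy at ωB97M-V/def2-TZVP on geometries from B3LYP-D3(BJ)/def2-SVP in the gas phase, and a barrier is counted from the separated molecules. In the calculation, for the barrier itself, going from the 2-thienyl member to the 3-methoxyphenyl member lowers the barrier in electronic energy above the separated molecules at ωB97M-V/def2-TZVP//B3LYP-D3(BJ)/def2-SVP in the gas phase by 2.3 kcal/mol, from -2.5 kcal/mol to -4.8 kcal/mol.

Now we look at the transition state of each member. The group stands on C6. The bond to ask about next is C5-C6. The optimised structures show 2.44 Å for C5-C6 and 2.31 Å for O3-C7 at the transition state of the 2-thienyl member, and 2.44 Å for C5-C6 and 2.37 Å for O3-C7 at the transition state of the 3-methoxyphenyl member. The charges are IAO charges and the bond orders are of Wiberg's kind, in the IAO basis, at B3LYP-D3(BJ)/def2-SVP. Setting the members side by side, the two members are about the same in the C5-C6 distance, the charge on C5, the charge on O3, the charge on C6 and the charge on C7, all at the transition state.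

Then we move along to O3-C7, the bond that closes at the other end of the vinyl group. O3-C7 at the transition state of the 3-methoxyphenyl member, 2.37 Å, is longer than that bond at the transition state of the 2-thienyl member, 2.31 Å.

Which of the two new bonds has come further in each member? At the transition state of the 2-thienyl member, O3-C7 and C5-C6 are about equally far along, and at the transition state of the 3-methoxyphenyl member, O3-C7 and C5-C6 are about equally far along. And where on the path does the saddle point sit? The transition state is early in both members.

Where does the step end? At the product end, the reaction energy in electronic energy between the separate, relaxed molecules of the two sides at ωB97M-V/def2-TZVP//B3LYP-D3(BJ)/def2-SVP in the gas phase for the 2-thienyl member, -67.7 kcal/mol, is higher than that for the 3-methoxyphenyl member, -69.5 kcal/mol.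

We close with a second pair of barrier values: the barrier in electronic energy above the separated molecules at B3LYP-D3(BJ)/def2-SVP in the gas phase for the 3-methoxyphenyl member, -7.7 kcal/mol, is lower than that for the 2-thienyl member, -5.5 kcal/mol.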